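The forecaster saw the structures and the bonds that change. It saw no number from the calculation, and I will keep to that limit for now. Here is the drawing: `c1(OCc2ccccc2)cc(-c2cccc(C#N)c2)c[n:2]n1.C[CH2:8][Br:6]>>N#Cc1cc(-c2c[n+:2]([CH2:8]C)nc(c2)OCc2ccccc2)ccc1.[Br-:6]`.

What happens here is a substitution of halide by the ring nitrogen of a pyridine-type ring.

I read the drawing first. The substrate has a six-membered ring with two neighbouring nitrogens. One of them is N2. A benzyloxy group sits on the ring carbon beside the other nitrogen. A phenyl ring bearing a cyano group sits on the same ring. In the bromoethane, C8 carries Br6 and a methyl group. N2-C8 forms. C8-Br6 breaks. In the product N2 carries the positive charge, and bromide is the anion.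

Now the forecast. I follow it step by step. The forecaster reasoned that two neutral molecules must reach a strongly charge-separated transition state. It reasoned that this should push the barrier up. The forecaster judged that N2 would be the open nitrogen, away from the benzyloxy group. The forecaster expected the neighbouring nitrogen and the cyanophenyl group to lower the basicity. It thought the alkoxy group and the large ring framework should partly offset that. The forecaster assumed the methyl group on C8 would add a penalty. The forecaster assumed a further free-energy cost for joining two molecules into one. It expected a late transition state with heavy ionic character. It expected the carbon-bromine bond to be strongly stretched. It expected N2-C8 to be well developed, and it expected that bond to be noticeably longer than in the product. The forecaster concluded with one figure for the barrier and one for each of the two bonds.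

Now I turn to the calculation. The source of energies and coordinates is a neural network potential named OrbMol v2. Values are gas-phase free energy (1 atm, 298 K, low modes treated after Grimme), counted from the isolated molecules, save where noted.

How high is the climb? The calculation gives a barrier of 39.4 kcal/mol. The blind guess of 37.0 kcal/mol for the barrier lies 2.4 kcal/mol under the calculated value. The path was followed from one starting conformer.

What does the saddle point look like? The charges and the Wiberg bond orders are those of GFN2-xTB. Here I find N2-C8 with a bond order of 0.40 in the transition state and C8-Br6 with a bond order of 0.45. Across C8 the optimised structure shows N2-C8-Br6 at 163° in the transition state.

Now the bond that breaks. I note a C8-Br6 separation of 1.96 Å at the start of the path. Next comes C8-Br6 at 2.56 Å in the transition structure. The forecast of 2.52 Å for C8-Br6 is 0.04 Å shorter than the calculated value.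

Now the bond that forms. I write down N2-C8 at 1.48 Å in the path's last minimum. Against that stands N2-C8 at 1.93 Å in the transition state. The guess of 1.98 Å for N2-C8 is 0.05 Å longer than the calculated value. The potential imitates ωB97M-V in def2-TZVPD.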